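What could the forecaster see, and what was hidden? It could see the drawn reaction, `[CH:1](=[O:4])[NH:7][CH:3]=[O:5]>>[H]/[N:7]=[CH:3]/[OH:5].[O+:4]#[C-:1]`, the level and the medium. It could see that O5-H1 forms, that C1-H1 breaks and that C1-N7 breaks. It could see that H1, C1, N7, C3 and O5 make up a ring of five atoms at the transition state. It saw no energy, no length and no bond order of the calculation.

What did it make of that? The forecaster reasoned that the formyl bond to hydrogen would be costly to break. It thought that the bond from the formyl carbon to nitrogen would carry some double-bond character and should resist cleavage. In the forecaster's view the ring of five atoms would force an awkward, bent hydrogen transfer. From these three points it expected a high barrier. The forecaster judged that the products would lie above the reactant, so it expected a late transition state. With that it expected both breaking bonds to be strongly stretched at the saddle point.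

What has to be known first? The geometry at the saddle point. The starting structure has C1-H1 at 1.11 Å at the reactant end of the path and C1-N7 at 1.39 Å. At the top of the path the calculation gives lengths of 1.23 Å for O5-H1 and 1.40 Å for C1-H1 and 1.83 Å for C1-N7 at the transition state. The motion across the top is the next question, and the calculation finds a single imaginary frequency of 1372i cm-1. Which bonds carry that motion? Of the stretching of the three forming and breaking bonds in the imaginary mode, O5-H1 makes up 53%; of the stretching of the three forming and breaking bonds in the imaginary mode, C1-H1 makes up 46%. For the third bond, of the stretching of the three forming and breaking bonds in the imaginary mode, C1-N7 makes up 2%.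

How far has each bond changed at that point? A convention is needed here: charges are IAO charges and bond orders are Wiberg bond orders in the IAO basis, at B3LYP-D3(BJ)/def2-SVP. By the calculation, O5-H1 stands at 51% of its change in bond order at the transition state, and C1-H1 stands at 49% of its change in bond order. In the same way, C1-N7 stands at 50% of its change in bond order. The calculation also says that O5-H1, C1-H1 and C1-N7 are about equally far along at the transition state, and that the path runs in one stage. What of the hydrogen in flight? The calculation assigns H1 with a charge of 0.13 e at the reactant end of the path and H1 with a charge of 0.27 e at the transition state.

How high is the climb? Again a convention comes before the number: the level is ωB97M-V/def2-TZVP//B3LYP-D3(BJ)/def2-SVP in the gas phase and the energies are given in electronic energy, unless something else is named; a barrier is counted from the minimum at the reactant end of the path. The calculation gives a barrier of 46.5 kcal/mol in electronic energy above the minimum at the reactant end of the path at ωB97M-V/def2-TZVP//B3LYP-D3(BJ)/def2-SVP in the gas phase. For the two ends of the path it gives a reaction energy of 15.9 kcal/mol in electronic energy between the minima at the two ends of the path at ωB97M-V/def2-TZVP//B3LYP-D3(BJ)/def2-SVP in the gas phase.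

Now the guesses, one at a time. On the height: the blind forecast of 62.0 kcal/mol for the barrier in electronic energy above the minimum at the reactant end of the path at ωB97M-V/def2-TZVP//B3LYP-D3(BJ)/def2-SVP in the gas phase came out 15.5 kcal/mol too high. On the bond to hydrogen that breaks: the blind forecast of 1.45 Å for C1-H1 at the transition state came out 0.05 Å too long, which counts as a hit. On the bond to nitrogen that breaks: the forecast of 2.00 Å for C1-N7 came out 0.17 Å too long. On the place of the saddle point along the path: the blind forecast that the transition state would be late does not hold: the saddle point is central.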